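`CN(C)C(=O)C[C@@:1]1([F:4])[N:2]=[N:9]1`

C1-N2 and C1-N9 are the bonds to break in `CN(C)C(=O)C[C@@:1]1([F:4])[N:2]=[N:9]1>>CN(C)C(=O)C[C:1][F:4].[N:2]#[N:9]`, and as drawn no bond forms between atoms that started apart. N2-N9 is drawn double in the ring and triple in the free dinitrogen. C1 keeps F4 and the chain carrying the dimethylamide group. The reactant holds a three-membered ring.

As drawn, from left to right, this step is a loss of dinitrogen from a diazirine to a carbene.

How high does the saddle point of this step stand above the reactant? How many numbers can carry the name barrier for that one saddle point? What moves when only the kind of energy changes, and what moves when only the level changes?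

The setting, unless another is named: electronic energy, ωB97M-V/def2-TZVP//B3LYP-D3(BJ)/def2-SVP, the gas phase; a barrier is measured from the reactant at its lowest located minimum. The starting figure for this saddle point is a 36.8 kcal/mol barrier in electronic energy above the reactant at its lowest located minimum at ωB97M-V/def2-TZVP//B3LYP-D3(BJ)/def2-SVP in the gas phase.

Now keep the saddle point and swap the kind of energy. Adding the zero-point term gives a 34.4 kcal/mol barrier in electronic energy with zero-point energy above the reactant at its lowest located minimum at ωB97M-V/def2-TZVP//B3LYP-D3(BJ)/def2-SVP in the gas phase. The next kind along brings a 34.7 kcal/mol barrier in enthalpy above the reactant at its lowest located minimum at ωB97M-V/def2-TZVP//B3LYP-D3(BJ)/def2-SVP in the gas phase.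

The free energy of activation is the gap in free energy between the saddle point and the reactant minimum, the quantity a rate constant depends on. The calculation arrives at a 34.3 kcal/mol barrier in free energy (harmonic, 1 atm) above the reactant at its lowest located minimum at ωB97M-V/def2-TZVP//B3LYP-D3(BJ)/def2-SVP in the gas phase. Swapping the treatment of the low modes yields a 34.2 kcal/mol barrier in free energy (low modes after Grimme, 1 atm) above the reactant at its lowest located minimum at ωB97M-V/def2-TZVP//B3LYP-D3(BJ)/def2-SVP in the gas phase.

The standard state is the remaining switch. With the harmonic treatment, the step has a 34.3 kcal/mol barrier in free energy (harmonic, 1 M) above the reactant at its lowest located minimum at ωB97M-V/def2-TZVP//B3LYP-D3(BJ)/def2-SVP in the gas phase. With the low-mode treatment, it has a 34.2 kcal/mol barrier in free energy (low modes after Grimme, 1 M) above the reactant at its lowest located minimum at ωB97M-V/def2-TZVP//B3LYP-D3(BJ)/def2-SVP in the gas phase.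

Next, hold the geometries fixed and change the level. On the geometries optimised at B3LYP-D3(BJ)/def2-SVP, the saddle point's and those of the minima on both sides, the barrier in electronic energy above the reactant at its lowest located minimum in the gas phase comes to 36.0 kcal/mol at B3LYP-D3(BJ)/def2-SVP, 33.4 kcal/mol at B3LYP-D3(BJ)/6-31G(d), 37.8 kcal/mol at PBE0-D3(BJ)/def2-TZVP, 38.0 kcal/mol at ωB97X-D/def2-TZVP and 36.8 kcal/mol at ωB97M-V/def2-TZVP.

Now the shifts, each against the level of the geometries. For the first comparison, from B3LYP-D3(BJ)/def2-SVP to B3LYP-D3(BJ)/6-31G(d)//B3LYP-D3(BJ)/def2-SVP the barrier, counted from the reactant at its lowest located minimum, falls by 2.6 kcal/mol; both barriers are in electronic energy in the gas phase. For the second, from B3LYP-D3(BJ)/def2-SVP to PBE0-D3(BJ)/def2-TZVP//B3LYP-D3(BJ)/def2-SVP the barrier, counted from the reactant at its lowest located minimum, rises by 1.8 kcal/mol; both barriers are in electronic energy in the gas phase. For the third, from B3LYP-D3(BJ)/def2-SVP to ωB97X-D/def2-TZVP//B3LYP-D3(BJ)/def2-SVP the barrier, counted from the reactant at its lowest located minimum, rises by 2.0 kcal/mol; both barriers are in electronic energy in the gas phase.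

Where does the step lead? The products are `CN(C)C(=O)C[C]F` and `N#N`.

The step has a 9.7 kcal/mol reaction energy in electronic energy between the minima at the two ends of the path at B3LYP-D3(BJ)/def2-SVP in the gas phase.

It also has a 5.0 kcal/mol reaction energy in electronic energy between the minima at the two ends of the path at ωB97M-V/def2-TZVP//B3LYP-D3(BJ)/def2-SVP in the gas phase.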